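Notes for later, on what "the barrier" of one saddle point means.

Start with the drawing, `C[C:4]#[N+:3][C-:7](C1CC1)[C:6](C)=[O:5]>>C[c:4]1[n:3][c:7](C2CC2)[c:6](C)[o:5]1`. C4 carries a methyl group and sits in a triple bond to N3, which bears the formal plus charge. Next to N3 stands C7, with the formal minus charge, and C7 carries two groups: a cyclopropyl ring and the acetyl carbon C6. C6 has its own methyl group and a double bond to O5. Read along the chain from C4 through N3, C7 and C6 to O5: five atoms, with C4 and O5 as its two ends.

The one new bond in the drawing is C4-O5, and it closes the ring. C4-N3 drops from a triple to a double bond, C6-O5 drops to a single bond, and C7-C6 gains double-bond character. The product is drawn with a five-membered ring, and it keeps the cyclopropyl ring and both methyl groups.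

The step drawn here, read from left to right, is a ring closure of a C-acyl nitrile ylide to an oxazole.

What I want from this page: how high is the climb to the saddle point, from which minimum is it counted, and how far does the figure move between levels when the structures stay fixed?

What follows is electronic energy at ωB97M-V/def2-TZVP on geometries from B3LYP-D3(BJ)/def2-SVP in the gas phase wherever nothing else is named, with each barrier counted from the reactant at its lowest located minimum. The ring closure faces a barrier in electronic energy above the reactant at its lowest located minimum at ωB97M-V/def2-TZVP//B3LYP-D3(BJ)/def2-SVP in the gas phase that comes to 2.1 kcal/mol.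

Now the zero. Only one molecule reacts here, with no second partner in the count. The minimum at the reactant end of the path is a starting point of its own, and it belongs in these notes. The same saddle point, taken from there, carries a barrier in electronic energy above the minimum at the reactant end of the path at ωB97M-V/def2-TZVP//B3LYP-D3(BJ)/def2-SVP in the gas phase that comes to 1.7 kcal/mol.

Then the level, with five numbers for one saddle point. Keeping the structures of the saddle point and of the minima on both sides as B3LYP-D3(BJ)/def2-SVP gave them, the barrier in electronic energy above the reactant at its lowest located minimum in the gas phase is 3.7 kcal/mol at B3LYP-D3(BJ)/def2-SVP, 3.8 kcal/mol at M06-2X/6-311+G(d,p), 4.2 kcal/mol at M06-2X/def2-TZVP, 2.8 kcal/mol at ωB97X-D/def2-SVP and 2.1 kcal/mol at ωB97M-V/def2-TZVP.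

I want each shift against the geometry's own level written down separately, one sentence apiece, for quick lookup. To begin with, going from B3LYP-D3(BJ)/def2-SVP to M06-2X/6-311+G(d,p)//B3LYP-D3(BJ)/def2-SVP, in electronic energy in the gas phase, moves the barrier, counted from the reactant at its lowest located minimum, by 0.1 kcal/mol, which counts as about the same. Next, going from B3LYP-D3(BJ)/def2-SVP to M06-2X/def2-TZVP//B3LYP-D3(BJ)/def2-SVP, in electronic energy in the gas phase, moves the barrier, counted from the reactant at its lowest located minimum, by 0.5 kcal/mol, which counts as about the same. And for the remaining comparison, going from B3LYP-D3(BJ)/def2-SVP to ωB97X-D/def2-SVP//B3LYP-D3(BJ)/def2-SVP, in electronic energy in the gas phase, moves the barrier, counted from the reactant at its lowest located minimum, by 0.9 kcal/mol, which counts as about the same.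

Where does the step lead?

The ring closure shows a -44.6 kcal/mol reaction energy in electronic energy between the minima at the two ends of the path at B3LYP-D3(BJ)/def2-SVP in the gas phase.

The calculation reports a -52.2 kcal/mol reaction energy in electronic energy between the minima at the two ends of the path at ωB97M-V/def2-TZVP//B3LYP-D3(BJ)/def2-SVP in the gas phase.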